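The ring of reacting atoms at the saddle point of `C/[CH:9]=[N+:3](/C)[O-:2].CCC(=O)/[CH:1]=[CH:6]\C>>CCC(=O)[C@@H:1]1[O:2][N:3](C)[C@@H:9](C)[C@@H:6]1C` has five members: C9, N3, O2, C1 and C6. As drawn, from left to right, this step is a 1,3-dipolar cycloaddition of a nitrone to an alkene. The structures of the two reactants say which atoms meet. In `C/[CH:9]=[N+:3](/C)[O-:2]`, C9 is doubly bonded to N3, which carries the formal positive charge, and N3 is bonded to O2, which carries the formal negative charge. In `CCC(=O)/[CH:1]=[CH:6]\C`, C1 and C6 are joined by the double bond; C1 bears the propanoyl group and C6 a methyl group. Two bonds form, C9-C6 and O2-C1, and a five-membered ring closes. C9-N3 drops to a single bond, and C6-C1 drops to a single bond. The transition state is endo, with the propanoyl group as the reference group, and that group's carbonyl is s-cis to the reacting C6-C1 double bond.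

The saddle point and the minima on both sides were optimised at B3LYP-D3(BJ)/def2-SVP; every other level here is a single point on those geometries. How far does the barrier shift when only the basis set changes? How far does it shift when the density functional changes as well? How high is the barrier at each level, and what does the reaction energy come to? Here the level is B3LYP-D3(BJ)/def2-SVP in the gas phase, energies are told in electronic energy and a barrier is measured from the separated molecules, save where something else is named.

Two of the other levels differ from the geometry's own in the basis set alone. With the first of these, from B3LYP-D3(BJ)/def2-SVP to B3LYP-D3(BJ)/6-31G(d)//B3LYP-D3(BJ)/def2-SVP the barrier, counted from the separated molecules, moves by 0.2 kcal/mol: the two values count as about the same; both barriers are in electronic energy in the gas phase. For the second, from B3LYP-D3(BJ)/def2-SVP to B3LYP-D3(BJ)/def2-TZVP//B3LYP-D3(BJ)/def2-SVP the barrier, counted from the separated molecules, rises by 6.4 kcal/mol; both barriers are in electronic energy in the gas phase. The three remaining levels differ from the geometry's own in density functional and in basis set. Taking these in turn, from B3LYP-D3(BJ)/def2-SVP to M06-2X/6-311+G(d,p)//B3LYP-D3(BJ)/def2-SVP the barrier, counted from the separated molecules, rises by 5.1 kcal/mol; both barriers are in electronic energy in the gas phase. Next, from B3LYP-D3(BJ)/def2-SVP to ωB97M-V/def2-TZVP//B3LYP-D3(BJ)/def2-SVP the barrier, counted from the separated molecules, rises by 6.5 kcal/mol; both barriers are in electronic energy in the gas phase. For the third, from B3LYP-D3(BJ)/def2-SVP to ωB97X-D/6-311+G(d,p)//B3LYP-D3(BJ)/def2-SVP the barrier, counted from the separated molecules, rises by 5.7 kcal/mol; both barriers are in electronic energy in the gas phase.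

The barriers themselves come in the same order of levels. For the height of the saddle point, keeping the structures of the saddle point and of the minima on both sides as B3LYP-D3(BJ)/def2-SVP gave them, the barrier in electronic energy above the separated molecules in the gas phase is 5.6 kcal/mol at B3LYP-D3(BJ)/def2-SVP, 5.4 kcal/mol at B3LYP-D3(BJ)/6-31G(d), 12.0 kcal/mol at B3LYP-D3(BJ)/def2-TZVP, 10.7 kcal/mol at M06-2X/6-311+G(d,p), 12.1 kcal/mol at ωB97M-V/def2-TZVP and 11.3 kcal/mol at ωB97X-D/6-311+G(d,p).

Now the reaction energies, in the same order of levels. The step has a reaction energy that comes to -25.3 kcal/mol between the separate, relaxed molecules of the two sides, in electronic energy at B3LYP-D3(BJ)/def2-SVP in the gas phase. A single point on those geometries gives a reaction energy that comes to -26.8 kcal/mol between the separate, relaxed molecules of the two sides, in electronic energy at B3LYP-D3(BJ)/6-31G(d)//B3LYP-D3(BJ)/def2-SVP in the gas phase. The next single point gives a reaction energy that comes to -18.1 kcal/mol between the separate, relaxed molecules of the two sides, in electronic energy at B3LYP-D3(BJ)/def2-TZVP//B3LYP-D3(BJ)/def2-SVP in the gas phase. Among the remaining levels, the calculation yields a reaction energy that comes to -31.3 kcal/mol between the separate, relaxed molecules of the two sides, in electronic energy at M06-2X/6-311+G(d,p)//B3LYP-D3(BJ)/def2-SVP in the gas phase. Then comes a reaction energy that comes to -30.3 kcal/mol between the separate, relaxed molecules of the two sides, in electronic energy at ωB97M-V/def2-TZVP//B3LYP-D3(BJ)/def2-SVP in the gas phase. The final single point yields a reaction energy that comes to -28.4 kcal/mol between the separate, relaxed molecules of the two sides, in electronic energy at ωB97X-D/6-311+G(d,p)//B3LYP-D3(BJ)/def2-SVP in the gas phase.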